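Notes to self on the step `[SH-:8].C[C@@H:6](c1ccccc1)[Br:1]>>C[C@H:6](c1ccccc1)[SH:8].[Br-:1]`. Start with what is drawn. C6 carries four things: a methyl group, a phenyl ring, a hydrogen and Br1. The other reactant, `[SH-:8]`, is a sulfur anion with a single hydrogen. S8-C6 forms and C6-Br1 breaks, and the stereo descriptor at C6 changes from `C[C@H:6]([Br:1])c1ccccc1` to `C[C@@H:6]([SH:8])c1ccccc1`. The negative formal charge sits on S8 on the left and on Br1 on the right.

What would one say with no computer at hand? The forecaster reasoned that the phenyl ring on the attacked carbon would spread the charge arising there at the transition state and pull the barrier down. It thought the methyl group would push the barrier up somewhat, and it judged the ring's effect to be the stronger one. The forecaster argued that a soft, polarizable sulfur anion should attack carbon readily and that bromide should leave readily. It assumed that the free ions would be well stabilised by a polar continuum, so that the complex of the two partners should be shallow. For the reaction energy, the forecaster reasoned that the new bond to sulfur would be stronger than the bond to bromine given up, and that bromine would carry the negative charge with greater ease.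

Now the numbers, with the convention stated once: energies are given in electronic energy at ωB97M-V/def2-TZVP//B3LYP-D3(BJ)/ma-def2-SVP (with p functions on hydrogen) in a conductor-like polarizable continuum model of acetonitrile, unless something else is named, and a barrier is counted from the separated molecules; the geometries were optimised in that medium too. Counting that way, the saddle point has a barrier in electronic energy above the separated molecules at ωB97M-V/def2-TZVP//B3LYP-D3(BJ)/ma-def2-SVP (with p functions on hydrogen) in a conductor-like polarizable continuum model of acetonitrile that comes to 11.1 kcal/mol. The blind forecast of 14.0 kcal/mol for the barrier in electronic energy above the separated molecules at ωB97M-V/def2-TZVP//B3LYP-D3(BJ)/ma-def2-SVP (with p functions on hydrogen) in a conductor-like polarizable continuum model of acetonitrile was 2.9 kcal/mol too high. The two sides of the equation are separated by a reaction energy of -29.6 kcal/mol in electronic energy between the separate, relaxed molecules of the two sides at ωB97M-V/def2-TZVP//B3LYP-D3(BJ)/ma-def2-SVP (with p functions on hydrogen) in a conductor-like polarizable continuum model of acetonitrile. On that quantity, the blind forecast of -14.0 kcal/mol for the reaction energy in electronic energy between the separate, relaxed molecules of the two sides at ωB97M-V/def2-TZVP//B3LYP-D3(BJ)/ma-def2-SVP (with p functions on hydrogen) in a conductor-like polarizable continuum model of acetonitrile was 15.6 kcal/mol too high.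

Next question: from where is the count taken? Moving the zero to the complex yields a barrier in electronic energy above the complex of the two partners at ωB97M-V/def2-TZVP//B3LYP-D3(BJ)/ma-def2-SVP (with p functions on hydrogen) in a conductor-like polarizable continuum model of acetonitrile that comes to 14.3 kcal/mol. At the geometry's own level, counted from the complex of the two partners the barrier in electronic energy at B3LYP-D3(BJ)/ma-def2-SVP (with p functions on hydrogen) in a conductor-like polarizable continuum model of acetonitrile is 2.4 kcal/mol higher than counted from the separated molecules. The depth of the complex is no sharp number here: in a double-zeta basis close partners borrow each other's basis functions, and that lowers both the complex and the transition state by a few kcal/mol against the separated molecules.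

Then the same geometries at other levels: the barrier in electronic energy above the separated molecules in a conductor-like polarizable continuum model of acetonitrile, always with the saddle point and the minima on both sides as optimised at B3LYP-D3(BJ)/ma-def2-SVP (with p functions on hydrogen), comes to 5.9 kcal/mol at B3LYP-D3(BJ)/ma-def2-SVP (with p functions on hydrogen), 10.7 kcal/mol at M06-2X/def2-TZVP, 12.0 kcal/mol at ωB97X-D/def2-TZVP and 11.1 kcal/mol at ωB97M-V/def2-TZVP.

Finally the medium. For acetonitrile, going from the gas phase to a conductor-like polarizable continuum model of acetonitrile at B3LYP-D3(BJ)/ma-def2-SVP (with p functions on hydrogen), both on the geometries optimised in a conductor-like polarizable continuum model of acetonitrile, in electronic energy, raises the barrier, counted from the separated molecules, by 17.1 kcal/mol. For dichloromethane, going from the gas phase to a conductor-like polarizable continuum model of dichloromethane at B3LYP-D3(BJ)/ma-def2-SVP (with p functions on hydrogen), both on the geometries optimised in a conductor-like polarizable continuum model of acetonitrile, in electronic energy, raises the barrier, counted from the separated molecules, by 16.0 kcal/mol. For water, going from the gas phase to a conductor-like polarizable continuum model of water at B3LYP-D3(BJ)/ma-def2-SVP (with p functions on hydrogen), both on the geometries optimised in a conductor-like polarizable continuum model of acetonitrile, in electronic energy, raises the barrier, counted from the separated molecules, by 17.3 kcal/mol.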